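`[CH2:7]=[O+:2][O-:3].CO[C:8]1=[CH:4]CCCC1=O`

C7-C8 and O3-C4 have to be made in `[CH2:7]=[O+:2][O-:3].CO[C:8]1=[CH:4]CCCC1=O>>CO[C@@:8]12C(=O)CCC[C@@H:4]1[O:3][O:2][CH2:7]2`. The step drawn here, read from left to right, is a 1,3-dipolar cycloaddition of a carbonyl oxide to an alkene. C7-O2 drops to a single bond, and C8-C4 drops to a single bond. On the left stands the carbonyl oxide, a chain of three heavy atoms: C7 is a methylene end with two hydrogens, O2 is the middle atom and bears the positive charge, and O3 is the end atom and bears the negative charge. Its partner is a cyclic ketone with a six-membered ring and a ring double bond next to the carbonyl carbon. C8 is the alkene carbon joined to the carbonyl carbon, and it bears a methoxy group; C4, the other alkene carbon, bears one hydrogen and a ring methylene. On the right stands one neutral molecule, in which a new five-membered ring of two neighbouring oxygens and three carbons shares two carbons with the six-membered ring. O2 and O3 carry no formal charge there. C7 is a methylene between O2 and C8. C8 bears the methoxy oxygen, the carbonyl carbon, C4 and C7, and C4 bears O3, its hydrogen and the ring methylene. Reaction energies are differences between the separate, relaxed molecules of the two sides; the energies are electronic, in the gas phase; one set of geometries, optimised at B3LYP-D3(BJ)/def2-SVP, serves both levels. This step's reaction energy is -60.2 kcal/mol at B3LYP-D3(BJ)/def2-SVP and -52.8 kcal/mol at B3LYP-D3(BJ)/def2-TZVP: a shift of +7.4 kcal/mol. In this class, with 241 steps counted, the shift has a median of +7.1 kcal/mol, eight of ten from +6.5 kcal/mol to +8.1 kcal/mol; this step, one of those counted, lies inside that span. As to a further step of the class, the estimate of the reaction energy at B3LYP-D3(BJ)/def2-TZVP is the value at B3LYP-D3(BJ)/def2-SVP plus 7.1 kcal/mol, give or take 1.0 kcal/mol, that span's farthest reach from its median; the margin is on the shift between the two levels alone, not on how accurate either level is. On this step: -60.2 kcal/mol plus 7.1 kcal/mol gives -53.1 kcal/mol, against -52.8 kcal/mol at B3LYP-D3(BJ)/def2-TZVP, 0.3 kcal/mol away, inside the margin. B3LYP-D3(BJ)/def2-TZVP puts this step's reaction energy too high: on the same geometries ωB97M-V/def2-TZVP gives -65.3 kcal/mol.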